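`CC(=O)[C:2]#[N+:3][O-:8].OC[C:6]#[CH:7]`

Take the ring of five atoms in which the bonds change: C2, N3, O8, C6 and C7, in the reaction as drawn, `CC(=O)[C:2]#[N+:3][O-:8].OC[C:6]#[CH:7]>>CC(=O)[c:2]1[n:3][o:8][c:6](CO)[cH:7]1`. The step drawn here, read from left to right, is a 1,3-dipolar cycloaddition of a nitrile oxide to an alkyne. What do you have on the left? You have `CC(=O)[C:2]#[N+:3][O-:8]`, the nitrile oxide, a chain of three atoms: C2 triple-bonded to N3, and N3 singly bonded to O8. N3 carries the formal positive charge and O8 the formal negative one. An acetyl group stands on C2. Beside it you have `[CH:7]#[C:6]CO`, the alkyne, whose triple bond joins C6 and C7. C6 bears a hydroxymethyl group, and C7 bears a hydrogen. What do you have on the right? You have one molecule, `CC(=O)[c:2]1[cH:7][c:6](CO)[o:8][n:3]1`, an isoxazole, with no formal charge on any atom as drawn. Which bonds are new? There are two: C2-C7 forms, joining the nitrile carbon to the hydrogen-bearing end of the alkyne, and O8-C6 forms, joining the oxygen to the end with the hydroxymethyl group. Which bonds are gone? No pair of atoms bonded on the left comes apart on the right. What you lose are the two triple bonds: C2-N3 and C7-C6 each stand as a double bond of the ring.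

The class is one in which two molecules become one; the geometries, the harmonic frequencies and the energies all come from one level, B3LYP-D3(BJ)/def2-SVP in the gas phase; both reaction energies are differences between the separate, relaxed molecules of the two sides, product side less reactant side. This step's reaction energy is -86.2 kcal/mol in electronic energy and -81.3 kcal/mol with zero-point energy: a correction of +4.9 kcal/mol. Every vibration keeps some energy even at absolute zero, its zero-point energy; where two molecules join, part of their translation and rotation turns into new vibrations, which add to the product side's zero-point energy. Whatever the class, over 22,029 computed steps in which two molecules become one, the largest with 28 non-hydrogen atoms, +4.5 kcal/mol is the median correction, and from +3.4 kcal/mol to +5.6 kcal/mol lie four in five; where no class is known, add 4.5 kcal/mol to the electronic reaction energy and keep a margin of 1.1 kcal/mol. That margin comes from the classes counted, most of them cycloadditions, and holds less often outside them. Narrowed to this class (231 counted steps) the median correction is +4.7 kcal/mol and four in five fall between +3.9 kcal/mol and +5.1 kcal/mol; the step told here stands inside that range. On a further step of the class the estimate of the reaction energy with zero-point energy is its electronic reaction energy plus 4.7 kcal/mol, give or take 0.8 kcal/mol (how far that range reaches from its median); the two margins come from how far the corrections scatter; the error of the level itself is in neither. On this step, by the count of molecules alone, -86.2 kcal/mol plus 4.5 kcal/mol gives -81.7 kcal/mol, 0.4 kcal/mol from the computed -81.3 kcal/mol: inside the count's margin of 1.1 kcal/mol. The class's rule on this step: -86.2 kcal/mol plus 4.7 kcal/mol gives -81.5 kcal/mol, 0.2 kcal/mol from the computed -81.3 kcal/mol, inside the class's margin of 0.8 kcal/mol; here the class's rule comes nearer.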